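The forecaster thought at once of a four-centre fragmentation when it saw `[H]/N=[CH:6]\[C:5](=N/[H])[CH:9](N)[CH:1]=O` set beside `N=[C:5]=[CH:9]N` and `[H]/N=[CH:6]\[CH:1]=O`. What the drawings themselves show is plain enough. The four carbons stand in a chain, C6 bonded to C5, C5 to C9 and C9 to C1. C1 is the aldehyde carbon, C9 bears the amino group, and C5 and C6 are both imine carbons. In the products C1 sits on C6. So C1-C6 forms, C9-C1 breaks and C5-C6 breaks, and the reacting atoms make a ring of four at the saddle point.

The forecaster reasoned that a four-centre shift of this kind lacks the orbital phasing that makes six-centre shifts easy, so that the barrier should be high. It thought that several groups would soften this. The aldehyde carbon was expected to bridge C9 and C6 while its oxygen took up charge, which in the forecaster's view would make it a mobile migrating group. The amino group on C9 and the nitrogen on C5 were expected to steady the emerging cumulene, and the nitrogen on C6 was thought to make that carbon ready to accept C1. With these helps weighed in, the forecaster concluded that the barrier should be high but tempered. For the geometry, it expected C1-C6 to be partly made yet still long. C9-C1 should be stretched to roughly the same extent, the forecaster judged, though it expected that one to be slightly the shorter. With both bonds pictured near the middle of their change, the forecaster guessed a central transition state.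

Now the geometry from the calculation. The saddle point shows 1.79 Å for C1-C6 and 1.60 Å for C9-C1 and 2.20 Å for C5-C6 at the transition state. For what follows, charges are IAO charges and bond orders are Wiberg bond orders in the IAO basis, at B3LYP-D3(BJ)/def2-SVP on the data set's geometries. On how far each bond has changed: C1-C6 has made 60% of its change in bond order at the transition state, and C9-C1 has made 16% of its change in bond order. The third bond is the backbone link: C5-C6 has made 76% of its change in bond order. Over the whole set, on average the three forming and breaking bonds stand at 51% of their change in bond order. The remaining bond of the four-membered ring appears as C9-C5 with a bond order of 1.04.

Next the energies, and a word on conventions: energies are given in electronic energy at B3LYP-D3/TZVP in the gas phase, unless something else is named, and a barrier is counted from the reactant as the data set optimised it on its own. The RGD1 data set gives the energies, at B3LYP-D3/TZVP; ours, on the set's geometries, are the bond orders and charges, at B3LYP-D3(BJ)/def2-SVP; the set assigned the saddle point to this reaction with a trained classifier, and it reports no path followed from it at a DFT level. The calculation gives a barrier in electronic energy at B3LYP-D3/TZVP in the gas phase (above the reactant as the data set optimised it on its own) that comes to 84.1 kcal/mol. For the two sides it gives a 39.7 kcal/mol reaction energy in electronic energy at B3LYP-D3/TZVP in the gas phase (between the molecules of the two sides, each as the data set optimised it on its own). The way back has a reverse barrier of 44.4 kcal/mol in electronic energy at B3LYP-D3/TZVP in the gas phase (above the separate products, each as the data set optimised it on its own).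

That leaves the verdicts, item by item. On the height of the barrier: the blind forecast of 58.0 kcal/mol for the barrier in electronic energy at B3LYP-D3/TZVP in the gas phase (above the reactant as the data set optimised it on its own) was 26.1 kcal/mol too low. On the forming bond: the blind forecast of 2.05 Å for C1-C6 at the transition state was 0.26 Å too long. On the bond from the aldehyde carbon to C9: the forecast of 1.95 Å for C9-C1 was 0.35 Å too long. On the position of the saddle point: the blind forecast that the transition state would be central holds: this is a central transition state.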